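Which groups sit at the reacting atoms of `C[N+:5](=[CH2:4])[CH-:7][C:10](F)=[C:6](C)[CH3:3]>>C[N:5]([CH3:4])/[CH:7]=[C:10](/F)[C:6](C)=[CH2:3]`?

The step drawn here, read from left to right, is a [1,6] shift of hydrogen from a methyl group, cis to the dipole on the far carbon of the vinyl group, to the methylene end of a vinyl azomethine ylide, giving an N-methyl-1-aminodiene.

In the reactant, C4 is a methylene end joined by a double bond to N5, which carries the positive charge and a methyl group. N5 is also bonded to C7, which carries the negative charge and one hydrogen. C7 is bonded to C10, which bears fluorine and a double bond to C6. C6 carries two methyl groups, and C3 is the one that holds H3.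

Which bonds change? H3-C3 breaks and H3-C4 forms in the same step. C3-C6 rises to a double bond, C6-C10 drops to a single bond, C10-C7 rises to a double bond, and N5-C4 drops to a single bond.

What is new in the product? N5 is neutral and carries two methyl groups, C4 being one of them, and C3 is a methylene end.

Barriers from the reactant at its lowest located minimum, in electronic energy, in the gas phase, on geometries optimised at B3LYP-D3(BJ)/def2-SVP.

+1.5 kcal/mol: by so much this step's barrier moves from B3LYP-D3(BJ)/def2-SVP, 6.9 kcal/mol, to B3LYP-D3(BJ)/def2-TZVP, 8.4 kcal/mol.

In its class 127 steps are computed alike, median move +2.2 kcal/mol; between +1.8 kcal/mol and +2.5 kcal/mol fall eight of ten moves: this step lies under the lower end of that span.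

Take the barrier at B3LYP-D3(BJ)/def2-SVP of a next step computed alike and add the median of its class; the barrier at B3LYP-D3(BJ)/def2-TZVP should lie within 0.4 kcal/mol of that: for eight of ten or more of the counted steps the allowance was enough.

Left as they are, this step's two barriers are 1.5 kcal/mol apart; once the median is added the distance is 0.7 kcal/mol (the sum: 9.1 kcal/mol): outside the allowance.

This step is itself among the 127 steps counted.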